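Student: How does this open chain close its ring, `CO/[C:8](=[N:1]\C)[N-:6][N+:9]#[C:2]c1ccccc1>>CO[c:8]1[n:1](C)[c:2](-c2ccccc2)[n:9][n:6]1`, and how high is the climb on the way?

Tutor: Let us begin with what the drawing shows around the reacting atoms. C2 carries the phenyl group and is tied to N9 by a triple bond. N9 bears a formal positive charge, and its neighbour N6 bears a formal negative charge. N6 is joined to C8, which carries the methoxy group and a double bond to N1. N1 carries a methyl group, so the chain has a phenyl-bearing carbon at one end and a methyl-bearing nitrogen at the other.

As drawn, from left to right, this step is a ring closure of an N-imidoyl nitrile imine to a 4H-1,2,4-triazole.

The product as drawn holds a five-membered ring. C2-N1 is the new bond, and no bond breaks in the drawing. Two questions are open now. How close must C2 and N1 come at the top of the path? And what happens meanwhile to the bonds between them along the chain?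

Take the distance first. The optimised structure has C2-N1 at 2.45 Å at the transition state, and the finished ring has C2-N1 at 1.39 Å at the product end of the path.

The charges are IAO charges and the bond orders are of Wiberg's kind, in the IAO basis, at B3LYP-D3(BJ)/def2-SVP. How far has the new bond come at that point? The transition state carries a bond order of 0.18 for C2-N1 at the transition state. In the calculation, C2-N1 stands at 12% of its change in bond order.

Now look along the chain. What do three of the bonds that end up inside the ring look like at the transition state? The triple-bonded end shows a bond order of 2.20 for C2-N9. At the other end of the chain stand a bond order of 1.14 for N6-C8 and a bond order of 1.64 for C8-N1.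

Next, what do the two ends of the new bond carry? C2 starts with a charge of 0.09 e on C2 at the reactant end of the path and then has a charge of 0.16 e on C2 at the transition state. N1 starts with a charge of -0.41 e on N1 at the reactant end of the path and then has a charge of -0.39 e on N1 at the transition state.

Where on the path does this point lie? The saddle point is early.

That leaves the energy, so how high is the climb? Unless something else is named, barriers are counted from the reactant at its lowest located minimum and given in electronic energy, in the gas phase, at B3LYP-D3(BJ)/def2-TZVP//B3LYP-D3(BJ)/def2-SVP. The calculation puts it at a barrier of 5.8 kcal/mol at B3LYP-D3(BJ)/def2-TZVP//B3LYP-D3(BJ)/def2-SVP in the gas phase, in electronic energy, above the reactant at its lowest located minimum.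

And where does the step end? The computed path finishes at the ring, with a -48.6 kcal/mol reaction energy at B3LYP-D3(BJ)/def2-TZVP//B3LYP-D3(BJ)/def2-SVP in the gas phase, in electronic energy, between the reactant and the product, each at its lowest located minimum. With the geometries unchanged, a better level, ωB97M-V/def2-TZVP, gives this step a reaction energy of -58.2 kcal/mol.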